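`C[C:3](=[O:7])[C:8](c1ncco1)=[C:2]=[O:1].[CH2:5]=[O:4]>>C[C:3]1=[C:8](c2ncco2)[C:2](=[O:1])[O:4][CH2:5][O:7]1`

`C[C:3](=[O:7])[C:8](C(F)F)=[C:2]=[O:1].[CH2:5]=[O:4]>>C[C:3]1=[C:8](C(F)F)[C:2](=[O:1])[O:4][CH2:5][O:7]1`

One class holds both reactions shown: taken from left to right as drawn, either one is a [4+2] cycloaddition of an alpha-oxoketene with a carbonyl compound to a 1,3-dioxin-4-one.

Same in both reactions: formaldehyde, with its C5-O4 double bond, is one of the two molecules on the left-hand side. Its partner there is an open-chain alpha-oxoketene: the ketone carbon C3 carries O7 and a methyl group, the ketene carbon C2 carries O1, and C8 stands between them, double-bonded to C2. The right-hand side holds a single molecule with a six-membered ring. Going round that ring: C3, C8, C2, O4, C5, O7, then back to C3. The new bonds are O7-C5 and C2-O4, and each of them closes the ring. O7-C3 drops to a single bond, C8-C2 drops to a single bond, and C5-O4 drops to a single bond. C3-C8 rises to a double bond. The one changed group is the substituent on C8: an oxazol-2-yl ring in the oxazol-2-yl member, a difluoromethyl group in the difluoromethyl member. On each side of each reaction that group is bonded directly to C8, itself an atom whose bonds change.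

For both members the reaction energy is taken between the separate, relaxed molecules of the two sides, right-hand side less left-hand side; which member has the lower, that is the more negative, reaction energy is said only for differences above 1.0 kcal/mol; the structures of reactants and products were optimised once, at B3LYP-D3(BJ)/def2-SVP, and both levels use them; neither the kind of energy nor the medium changes: each number is an electronic reaction energy in the gas phase.

At B3LYP/def2-SVP the oxazol-2-yl member shows a reaction energy of -32.6 kcal/mol, the difluoromethyl member one of -34.4 kcal/mol: the difluoromethyl member is lower in reaction energy by 1.8 kcal/mol.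

The oxazol-2-yl member's reaction energy at B3LYP-D3(BJ)/def2-SVP amounts to -36.9 kcal/mol, the difluoromethyl member's to -38.6 kcal/mol: the difluoromethyl member is lower in reaction energy by 1.7 kcal/mol.

Subtracting the oxazol-2-yl member's reaction energy from the difluoromethyl member's gives the energy of a formal exchange: the difluoromethyl member's reaction forwards, the oxazol-2-yl member's backwards.

The shifts from B3LYP/def2-SVP to B3LYP-D3(BJ)/def2-SVP are -4.3 kcal/mol (the oxazol-2-yl member) and -4.2 kcal/mol (the difluoromethyl member); the difference was -1.8 kcal/mol and becomes -1.7 kcal/mol: a change of 0.1 kcal/mol.

For this class the count runs over 828 pairs, which draw on 470 reactions: 0.5 kcal/mol is the median size of a difference's change, 5.6 kcal/mol that of a reaction energy's shift; in eight pairs out of ten the change is 1.1 kcal/mol or less; for the 572 pairs that can be ranked at B3LYP/def2-SVP, the ranking at B3LYP-D3(BJ)/def2-SVP is the same in 503, reversed in 1 and too close to call in 68; the pairs counted for the class include this pair.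

For a pair of the class that was not counted, the difference at B3LYP-D3(BJ)/def2-SVP can be put equal to the one at B3LYP/def2-SVP, a rule that is off by 1.1 kcal/mol or less eight times out of ten; in 503 of the 572 ranked pairs the lower member stays the same; a difference changes by 0.5 kcal/mol in the median, a reaction energy on its own shifts by 5.6 kcal/mol: at least twice as much; the counts compare one setting with the other and give no verdict on either level.

In this pair the difference changes by 0.1 kcal/mol, within the rule's 1.1 kcal/mol; the ranking is the same both times: the difluoromethyl member lies lower at B3LYP/def2-SVP and at B3LYP-D3(BJ)/def2-SVP.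

How often such an estimate holds was counted on some computed cases of the class; for further cases it may hold less often.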